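`C[C:10]1=[CH:6][CH:2]=[C:3](c2ccncc2)[CH2:7][S:8](=O)(=O)[CH2:4]1`

Sulfur S8 carries two oxygens and sits in a seven-membered ring between two methylene carbons, C4 and C7, in the reaction as drawn: `C[C:10]1=[CH:6][CH:2]=[C:3](c2ccncc2)[CH2:7][S:8](=O)(=O)[CH2:4]1>>C[C:10](/[CH:6]=[CH:2]\[C:3](c1ccncc1)=[CH2:7])=[CH2:4].O=[S:8]=O`. The ring holds six carbons and the sulfur. Next to C4 stands C10, which bears the methyl group. Next to C7 stands C3, which bears the pyridyl ring. The ring carbons C10, C6, C2 and C3 carry two double bonds in the drawing, with a single bond between them.

As drawn, from left to right, this step is a cheletropic loss of sulfur dioxide from a 2,7-dihydrothiepine 1,1-dioxide to a hexa-1,3,5-triene whose middle double bond is cis along the chain.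

Reading the two sides, C7-S8 breaks and C4-S8 breaks. Among the carbons, C7-C3 rises to a double bond, C10-C4 rises to a double bond and C2-C6 rises to a double bond, while C3-C2 drops to a single bond and C6-C10 drops to a single bond.

How hard should this be? The forecaster reasoned that the carbon-sulfur bonds of the sulfone were long and weak. It also expected the saddle point to cost energy because two bonds would break there with little bonding in return. The forecaster reasoned that the methyl group and the pyridyl ring would stabilize partial radical or cationic character at their carbons. For the overall energy, the forecaster argued that new carbon-carbon pi bonds in a conjugated triene would pay back the lost carbon-sulfur bonds. It expected the very stable sulfur dioxide to help too, and it expected the step to run moderately downhill.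

Barriers are counted from the reactant at its lowest located minimum; unless something else is named they are given in electronic energy, in the gas phase, at ωB97M-V/def2-TZVP//B3LYP-D3(BJ)/def2-SVP.

The climb to the saddle point comes out as a 39.7 kcal/mol barrier in electronic energy above the reactant at its lowest located minimum at ωB97M-V/def2-TZVP//B3LYP-D3(BJ)/def2-SVP in the gas phase. The blind forecast of 30.0 kcal/mol for the barrier in electronic energy above the reactant at its lowest located minimum at ωB97M-V/def2-TZVP//B3LYP-D3(BJ)/def2-SVP in the gas phase was 9.7 kcal/mol too low.

That figure is only the first of several for one and the same saddle point. Zero-point energy is the vibrational energy that a molecule keeps even in its lowest state. With that term included, the calculation has a 36.8 kcal/mol barrier in electronic energy with zero-point energy above the reactant at its lowest located minimum at ωB97M-V/def2-TZVP//B3LYP-D3(BJ)/def2-SVP in the gas phase. Enthalpy comes next, with a 37.5 kcal/mol barrier in enthalpy above the reactant at its lowest located minimum at ωB97M-V/def2-TZVP//B3LYP-D3(BJ)/def2-SVP in the gas phase. Turning to free energy, the harmonic treatment yields a 35.2 kcal/mol barrier in free energy (harmonic, 1 atm) above the reactant at its lowest located minimum at ωB97M-V/def2-TZVP//B3LYP-D3(BJ)/def2-SVP in the gas phase. Handling the low modes after Grimme yields a 35.7 kcal/mol barrier in free energy (low modes after Grimme, 1 atm) above the reactant at its lowest located minimum at ωB97M-V/def2-TZVP//B3LYP-D3(BJ)/def2-SVP in the gas phase. The other standard state brings a 35.2 kcal/mol barrier in free energy (harmonic, 1 M) above the reactant at its lowest located minimum at ωB97M-V/def2-TZVP//B3LYP-D3(BJ)/def2-SVP in the gas phase and a 35.7 kcal/mol barrier in free energy (low modes after Grimme, 1 M) above the reactant at its lowest located minimum at ωB97M-V/def2-TZVP//B3LYP-D3(BJ)/def2-SVP in the gas phase.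

Now for where the step leads. The path closes on a reaction energy of 23.7 kcal/mol in electronic energy between the minima at the two ends of the path at ωB97M-V/def2-TZVP//B3LYP-D3(BJ)/def2-SVP in the gas phase. The same path shows a reaction energy of 15.6 kcal/mol in electronic energy between the minima at the two ends of the path at B3LYP-D3(BJ)/def2-SVP in the gas phase. The last figure is a reaction energy of 27.2 kcal/mol in electronic energy between the separate, relaxed molecules of the two sides at ωB97M-V/def2-TZVP//B3LYP-D3(BJ)/def2-SVP in the gas phase. The blind forecast of -14.0 kcal/mol for the reaction energy in electronic energy between the separate, relaxed molecules of the two sides at ωB97M-V/def2-TZVP//B3LYP-D3(BJ)/def2-SVP in the gas phase was 41.2 kcal/mol too low.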